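What does the step look like as drawn? The reaction is `COC(=O)c1ccc(/[N:6]=[CH:4]/[O:7][C:5](C)=O)cc1>>COC(=O)c1ccc([N:6]([CH:4]=[O:7])[C:5](C)=O)cc1`.

The step drawn here, read from left to right, is a Mumm rearrangement.

Which groups sit at the reacting atoms on the left? N6 is joined to a benzene ring, and the ring position opposite N6 carries a methyl ester group. N6 also holds a double bond to C4. C4 carries one hydrogen and a single bond to O7. O7 links C4 to C5, and C5 is the carbonyl carbon of an acetyl group: it holds a doubly bonded oxygen and a methyl group. The four reacting atoms stand in an open chain: N6, C4, O7, C5, in that order.

Which bonds change? N6-C5 forms and O7-C5 breaks. C4-O7 rises to a double bond, and C4-N6 drops to a single bond. The acetyl group is attached through C5 to O7 on the left and to N6 on the right.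

Which parts keep their bonds as drawn? The benzene ring, the methyl ester group, the hydrogen on C4, and the methyl group and doubly bonded oxygen on C5 all do. The two structures are isomers, and neither carries a formal charge.

What does the product hold that the reactant lacks? N6 now has three single bonds to carbon: to the benzene ring, to C4 and to C5. C4, its hydrogen and O7 make up a formyl group, and C5 is the carbonyl carbon of an acetyl group on nitrogen.

Gas phase, electronic energies, barriers from the reactant at its lowest located minimum; the geometries come from B3LYP-D3(BJ)/def2-SVP. 22.3 kcal/mol at B3LYP-D3(BJ)/def2-SVP, 24.9 kcal/mol at ωB97M-V/def2-TZVP: this step's barrier moves by +2.6 kcal/mol between the two. In its class, 52 steps computed alike, the same change comes to +1.9 kcal/mol in the median and to between +0.8 kcal/mol and +2.8 kcal/mol in eight of ten: this step lies inside that span. Add the class's median to a barrier at B3LYP-D3(BJ)/def2-SVP: in eight of ten or more of these steps the sum lay within 1.1 kcal/mol of the barrier at ωB97M-V/def2-TZVP; on a next step of the class allow for as much. For this step the sum is 24.2 kcal/mol and the barrier at ωB97M-V/def2-TZVP 24.9 kcal/mol: 0.7 kcal/mol apart, within the allowance; taken as it is, the barrier at B3LYP-D3(BJ)/def2-SVP misses that at ωB97M-V/def2-TZVP by 2.6 kcal/mol; this step is itself among the 52 steps counted.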